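In `CCC(=O)[C:9]1=[CH:6][C:5](=O)[C:3]1(C)C>>CCC(=O)[C:9]([CH:6]=[C:5]=O)=[C:3](C)C`, the bond that has to be broken is C5-C3. As drawn, from left to right, this step is an electrocyclic ring opening of a cyclobutenone to a vinylketene. The reactant is a four-membered all-carbon ring that holds a carbonyl group as one ring member and one carbon-carbon double bond, with an open-chain ketone group as its substituent on the alkene. Within this ring, C5 carries the ring's carbonyl oxygen and is bonded to C6 and C3. C6 bears one hydrogen and is joined by the double bond to C9. C9 carries the propanoyl group, attached through its carbonyl carbon, and is bonded by a single bond to C3. C3 carries two methyl groups. The product has no ring. C5 is now the central carbon of a ketene unit, double-bonded to its oxygen and to C6. C5-C6 rises to a double bond, C6-C9 drops to a single bond, and C9-C3 rises to a double bond. That new alkene has four carbon substituents: the two methyl groups at C3, and the propanoyl group and C6 at C9. No bond forms between atoms that were unbonded in the reactant: each new double bond stands on a pair of atoms already joined there. Only the level of the energy changes: the geometries are those of B3LYP-D3(BJ)/def2-SVP; by reaction energy is meant the difference between the reactant and the product, each at its lowest located minimum; electronic energies in the gas phase are used throughout. This step's reaction energy is -1.2 kcal/mol at B3LYP-D3(BJ)/def2-SVP and 1.2 kcal/mol at ωB97M-V/def2-TZVP: a shift of +2.4 kcal/mol; the two levels give the reaction energy opposite signs. For this class (919 counted steps), shifts run from +1.2 kcal/mol to +4.1 kcal/mol in eight cases of ten, with a median of +2.6 kcal/mol; this step is among those counted and lies inside that span. As to a further step of the class, the reaction energy at ωB97M-V/def2-TZVP is estimated as the one at B3LYP-D3(BJ)/def2-SVP plus 2.6 kcal/mol, with a margin of 1.5 kcal/mol, as far as that span reaches from the median; the margin is on the shift between the two levels alone, not on how accurate either level is. On this step: -1.2 kcal/mol plus 2.6 kcal/mol gives 1.4 kcal/mol; at ωB97M-V/def2-TZVP the calculation gives 1.2 kcal/mol, a gap of 0.2 kcal/mol, inside the margin.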